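Start with what sits at the reacting atoms, and read it off the drawing: `C[C:9](=O)[O:8]/[CH:4]=[N:2]/c1ccc([N+](=O)[O-])cc1>>C[C:9](=O)[N:2](c1ccc([N+](=O)[O-])cc1)[CH:4]=[O:8]`. The step drawn here, read from left to right, is a Mumm rearrangement. What do you see on the left? C9 is the carbonyl carbon of an acetyl group: it carries a methyl group and a carbonyl oxygen, and its third partner is O8. O8 is the link onward, an oxygen with two carbon neighbours, C9 on one side and C4 on the other. C4 carries one hydrogen, and its two other neighbours are O8 and N2. And what does N2 have? You find a double bond to C4 and a single bond to a benzene ring, and that ring carries a nitro group at the position across from N2. N2 bears no hydrogen. Which bonds change? Look for the acetyl group on the right: it stands on N2. So N2-C9 forms as a new bond, and O8-C9 breaks. O8 and N2 are both attached to C4, so C9 passes between two neighbours of one and the same carbon. C4-O8 rises to a double bond, and C4-N2 drops to a single bond. What do you have on the right, then? You have an imide: N2 now bears the acetyl group, the benzene ring and C4, and C4 with O8 forms a formyl group. What stays untouched? The methyl group and the carbonyl oxygen on C9, the hydrogen on C4, and the nitro group with its formal charges appear on both sides alike. Counted from the reactant at its lowest located minimum: electronic energies, gas phase, geometries from B3LYP-D3(BJ)/def2-SVP throughout. This step's barrier reads 27.9 kcal/mol at M06-2X/def2-TZVP and 25.3 kcal/mol at ωB97M-V/def2-TZVP, a move by -2.6 kcal/mol. Over 110 steps of the class, computed alike, that change has a median of -2.6 kcal/mol; its middle eight tenths run from -2.9 kcal/mol to -2.1 kcal/mol: this step lies inside that span. What to allow for on a next step of this class computed alike: 0.5 kcal/mol around the barrier at M06-2X/def2-TZVP with the class's median added, as in eight of ten or more of these steps. On this step itself 27.9 kcal/mol with the median added gives 25.3 kcal/mol, 0.0 kcal/mol from the 25.3 kcal/mol at ωB97M-V/def2-TZVP: within that allowance; taken as it is, the barrier at M06-2X/def2-TZVP misses that at ωB97M-V/def2-TZVP by 2.6 kcal/mol; this step is itself among the 110 steps counted.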